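On seeing `C[C:8](C)([C:2]#N)[CH:7](O)[OH:4]` and its two products, `C[C:8](C)=[CH:7]O` and `N#[C:2][OH:4]`, the forecaster pictured a single exchange of bonds among four atoms. The drawn structures fix what has to happen. The hydroxyl oxygen O4 sits on C7, the cyano carbon C2 sits on the neighbouring quaternary carbon C8, and in the products O4 is attached to C2. O4-C2 forms, C8-C2 breaks and C7-O4 breaks, while C8-C7 rises to a double bond. The reacting atoms O4, C7, C8 and C2 form a ring of four atoms at the transition state.

The forecaster reasoned that a ring this small would demand heavy distortion. It reasoned that the linear cyano group should be poorly placed for attack by an oxygen sitting so close along the chain, so that orbital overlap would be poor. With no base at hand to prepare an alkoxide and no charge separation available, the forecaster expected a costly climb. The two methyl groups on C8 and the second hydroxyl on C7 were thought to help the developing alkene, but the forecaster judged that this help would not offset the cost of the ring. For the geometry, the forecaster expected the departing cyano carbon to be pulled away from C8 clearly beyond a single-bond distance. It reasoned that the new link from oxygen to the cyano carbon would still be long at that point. Since making and breaking should then stand at about the midpoint, the forecaster guessed a central transition state.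

The optimised structures allow each item to be examined in turn, beginning with the geometry. For the new bond to oxygen, the saddle point shows an O4-C2 distance of 1.56 Å at the transition state, against an O4-C2 distance of 1.28 Å at the product end of the path. The blind forecast of 1.88 Å for O4-C2 at the transition state is 0.32 Å longer than the calculated value. The carbon-carbon bond to the cyano group starts from a C8-C2 distance of 1.48 Å at the reactant end of the path, and the computed saddle point has a C8-C2 distance of 1.58 Å at the transition state. On this second distance, the forecast of 2.05 Å for C8-C2 is 0.47 Å longer than the calculated value. The third changing bond goes from a C7-O4 distance of 1.40 Å at the reactant end of the path to a C7-O4 distance of 1.97 Å at the transition state.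

How far has each bond come at that point? A convention is needed here: by bond order is meant the Wiberg bond order in the IAO basis, by charge the IAO charge, at B3LYP-D3(BJ)/def2-SVP. On that scale O4-C2 stands at 53% of its change in bond order at the transition state, and C7-O4 stands at 61% of its change in bond order. For the cyano link, C8-C2 stands at 20% of its change in bond order. In addition, the bond order of C8-C2 at the transition state, 0.81, is larger than that of C7-O4, 0.38. Across the set, the three forming and breaking bonds have made 45% of their change in bond order on average at the transition state, and the analysis assigns a synchronicity of 0.72 at the transition state. As to where the saddle point lies, the blind forecast that the transition state would be central holds: the saddle point is central.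

There remains the energy, for which barriers are counted from the minimum at the reactant end of the path; unless something else is named they are given in electronic energy, in the gas phase, at M06-2X/def2-TZVP//B3LYP-D3(BJ)/def2-SVP. The products end at a reaction energy in electronic energy between the minima at the two ends of the path at M06-2X/def2-TZVP//B3LYP-D3(BJ)/def2-SVP in the gas phase that comes to 26.6 kcal/mol. The calculation finds an 82.6 kcal/mol barrier in electronic energy above the minimum at the reactant end of the path at M06-2X/def2-TZVP//B3LYP-D3(BJ)/def2-SVP in the gas phase. The blind forecast of 56.0 kcal/mol for the barrier in electronic energy above the minimum at the reactant end of the path at M06-2X/def2-TZVP//B3LYP-D3(BJ)/def2-SVP in the gas phase lies 26.6 kcal/mol under the calculated value.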